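Read the groups off `CO[C:3]1=[CH:9][C:5](=O)[C@@H:2]1C1CC1`: C3 carries a methoxy group, C2 carries a cyclopropyl group, C5 carries the carbonyl oxygen and C9 carries one hydrogen. The ring has four members. The drawn step is `CO[C:3]1=[CH:9][C:5](=O)[C@@H:2]1C1CC1>>CO/[C:3]([CH:9]=[C:5]=O)=[CH:2]\C1CC1`.

The step drawn here, read from left to right, is an electrocyclic ring opening of a cyclobutenone to a vinylketene.

C5-C2 breaks, C5-C9 rises to a double bond, C3-C2 rises to a double bond and C9-C3 drops to a single bond. The methoxy group stays on C3 and the cyclopropyl group stays on C2 in `CO/C(C=C=O)=C\C1CC1`.

What does it cost to open this ring, and where does the opening end up? The forecaster reasoned that the methoxy group would conjugate with the growing ketene and alkene system. It expected that conjugation to lower both the saddle point and the product. The forecaster thought the cyclopropyl group would conjugate with the new double bond and would help trim the barrier too. The forecaster judged that opening the four-membered ring would be the driving force. It argued that losing a carbon-carbon single bond and making a ketene would oppose that gain. The forecaster concluded that the product would lie above the reactant. It also guessed a figure for the barrier from these structures.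

Now the energies. What follows is electronic energy at ωB97M-V/def2-TZVP on geometries from B3LYP-D3(BJ)/def2-SVP in the gas phase wherever nothing else is named, with each barrier counted from the reactant at its lowest located minimum. The calculation gives the opening a barrier of 27.5 kcal/mol in electronic energy above the reactant at its lowest located minimum at ωB97M-V/def2-TZVP//B3LYP-D3(BJ)/def2-SVP in the gas phase. As to the climb, the blind forecast of 29.0 kcal/mol for the barrier in electronic energy above the reactant at its lowest located minimum at ωB97M-V/def2-TZVP//B3LYP-D3(BJ)/def2-SVP in the gas phase was 1.5 kcal/mol too high, which counts as a hit.

The path has a starting point of its own, a second zero for the same saddle point. From there the calculation reports a barrier of 26.6 kcal/mol in electronic energy above the minimum at the reactant end of the path at ωB97M-V/def2-TZVP//B3LYP-D3(BJ)/def2-SVP in the gas phase.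

Next, leave the structures alone and change the method. Keeping the structures of the saddle point and of the minima on both sides as B3LYP-D3(BJ)/def2-SVP gave them, the barrier in electronic energy above the reactant at its lowest located minimum in the gas phase is 23.8 kcal/mol at B3LYP-D3(BJ)/def2-SVP, 24.0 kcal/mol at B3LYP-D3(BJ)/6-31G(d), 25.2 kcal/mol at PBE0-D3(BJ)/def2-TZVP and 27.5 kcal/mol at ωB97M-V/def2-TZVP. Taking one method at a time, going from B3LYP-D3(BJ)/def2-SVP to B3LYP-D3(BJ)/6-31G(d)//B3LYP-D3(BJ)/def2-SVP, in electronic energy in the gas phase, moves the barrier, counted from the reactant at its lowest located minimum, by 0.2 kcal/mol, which counts as about the same. Then, going from B3LYP-D3(BJ)/def2-SVP to PBE0-D3(BJ)/def2-TZVP//B3LYP-D3(BJ)/def2-SVP, in electronic energy in the gas phase, raises the barrier, counted from the reactant at its lowest located minimum, by 1.4 kcal/mol.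

Solvent comes last. With the first solvent brought in, going from the gas phase to a conductor-like polarizable continuum model of toluene at B3LYP-D3(BJ)/def2-SVP, in electronic energy, moves the barrier, counted from the reactant at its lowest located minimum, by 0.7 kcal/mol, which counts as about the same. For the second solvent, going from the gas phase to a conductor-like polarizable continuum model of acetonitrile at B3LYP-D3(BJ)/def2-SVP, in electronic energy, raises the barrier, counted from the reactant at its lowest located minimum, by 1.3 kcal/mol. Switching the model for that solvent, going from the gas phase to the SMD (solvation model based on density) continuum model of acetonitrile at B3LYP-D3(BJ)/def2-SVP, in electronic energy, raises the barrier, counted from the reactant at its lowest located minimum, by 1.5 kcal/mol.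

That leaves where the step leads. The first method gives a reaction energy in electronic energy between the minima at the two ends of the path at B3LYP-D3(BJ)/def2-SVP in the gas phase that comes to 4.6 kcal/mol. The path also has a reaction energy in electronic energy between the minima at the two ends of the path at ωB97M-V/def2-TZVP//B3LYP-D3(BJ)/def2-SVP in the gas phase that comes to 7.1 kcal/mol. The two sides show a reaction energy in electronic energy between the separate, relaxed molecules of the two sides at ωB97M-V/def2-TZVP//B3LYP-D3(BJ)/def2-SVP in the gas phase that comes to 7.5 kcal/mol. The blind forecast of 5.0 kcal/mol for the reaction energy in electronic energy between the separate, relaxed molecules of the two sides at ωB97M-V/def2-TZVP//B3LYP-D3(BJ)/def2-SVP in the gas phase was 2.5 kcal/mol too low.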